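Start with what sits at the reacting atoms in `C[CH2:5][C:6](=O)[N:7]=[C:1]=N>>[H]/N=[C:1](\[N:7]=[C:6]=O)[CH2:5]C`: C5 is a methylene carrying a methyl group and two hydrogens, C6 is a carbonyl carbon, N7 is the nitrogen joining that carbonyl to a carbodiimide unit, and C1 is the carbon of that unit, double-bonded to N7 and to a terminal nitrogen that bears one hydrogen. A carbon-carbon bond forms, a carbon-carbon bond breaks, a carbon-nitrogen single bond becomes a double bond and a carbon-nitrogen double bond becomes a single bond: this pattern the step shares with the other members of its class, steps that start from one molecule, all from two public data sets, all recomputed at one level. The sorting looks at the changing bonds and at which of them share an atom, at nothing beyond in the molecule; the members hold up to 10 non-hydrogen atoms.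

What molecule are you looking at? An acyl carbodiimide: one open chain, with an ethyl group on the carbonyl carbon and no ring anywhere in the drawing. N7 has two neighbours, C6 and C1, and no hydrogen. Which bonds change, and between which atoms? C5-C1 forms. C5-C6 breaks. C6-N7 rises to a double bond. N7-C1 drops to a single bond. What do the reacting atoms do at the saddle point? There C5, C6, N7 and C1 form a ring of four atoms. And what is new in the product? C6 now bears two double bonds, one to N7 and one to oxygen, which makes an isocyanate group, and C1 is now an imine carbon that bears the ethyl group and a single bond to that isocyanate nitrogen.

The two barriers told here count from the minimum at the reactant end of the path; in this class one molecule passes through the saddle point; all at B3LYP-D3(BJ)/def2-SVP, geometries and harmonic frequencies too, as an ideal gas at 298.15 K and 1 atm. A free energy of activation holds more than the electronic barrier: the changes in zero-point energy and thermal enthalpy, and the entropy change times minus the temperature. For this step the calculation gives 71.0 kcal/mol in electronic energy and 70.2 kcal/mol in free energy: its correction is -0.8 kcal/mol. 139 steps counted for the class: a median correction of -2.2 kcal/mol, four in five between -4.0 kcal/mol and -0.6 kcal/mol; this step's correction lies inside that range. With only the electronic barrier of a further step in hand: take off 2.2 kcal/mol, keep 1.8 kcal/mol as margin; at least four of five counted steps lay inside. Tried on this step: 71.0 kcal/mol with 2.2 kcal/mol taken off comes to 68.8 kcal/mol; the calculation gives 70.2 kcal/mol: 1.4 kcal/mol off, inside the margin.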